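`C[N+:5]([B-:8](F)(F)[CH2:6][C:3](c1c(F)c(F)c(F)c(F)c1F)=[CH2:9])=[CH2:2]>>C[N:5]([B:8](F)F)[CH2:2][CH2:9][C:3](c1c(F)c(F)c(F)c(F)c1F)=[CH2:6]`

`C[N+:5]([B-:8](F)(F)[CH2:6][C:3](c1cccnc1)=[CH2:9])=[CH2:2]>>C[N:5]([B:8](F)F)[CH2:2][CH2:9][C:3](c1cccnc1)=[CH2:6]`

One class holds both reactions shown: taken from left to right as drawn, either one is a transfer of the allyl group from boron to the imine carbon within the adduct of an allylborane with an imine, over a ring of six, giving an aminoborane.

Both reactions share one set of labelled atoms, and the same bonds change in each. The left-hand side of either reaction is one molecule. B8 carries two fluorines and is bonded to N5 and to the methylene carbon C6, and C6 is attached to C3. C3 is doubly bonded to the methylene end C9. N5 carries a methyl group and is doubly bonded to the methylene carbon C2. N5 bears a formal plus charge and B8 a formal minus charge.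

The right-hand side is also one molecule, with no formal charges. N5 has single bonds to its methyl group, to B8 and to C2. C2 is bonded to C9, C9 is bonded to C3, and C6 is a methylene end on C3.

C9-C2 is the new bond on the right-hand side, and C6-B8 is gone. C3-C6 rises to a double bond. C9-C3 drops to a single bond, and so does N5-C2.

The one group that is changed sits on C3 on each side, and C3 is itself an atom whose bonds change. In the pentafluorophenyl member it is the pentafluorophenyl group, a six-carbon ring carrying five fluorines. In the 3-pyridyl member it is the 3-pyridyl group, a six-membered ring with one ring nitrogen.

The four reaction energies are computed at B3LYP-D3(BJ)/def2-SVP for the gas phase; lower means further towards the negative; at 1.0 kcal/mol or less apart, two reaction energies are too close to call; right-hand side less left-hand side, taken between the reactant and the product, each at its lowest located minimum: that is either member's reaction energy; the four numbers rest on the structures optimised at B3LYP-D3(BJ)/def2-SVP, on which the harmonic frequencies are computed at the same level; in the free energies the temperature is 298.15 K and each molecule is an ideal gas at 1 atm.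

The reaction energies in electronic energy are -23.8 kcal/mol (the pentafluorophenyl member) and -22.7 kcal/mol (the 3-pyridyl member), so that the pentafluorophenyl member lies 1.1 kcal/mol lower.

In free energy the reaction energy of the pentafluorophenyl member is -21.6 kcal/mol and that of the 3-pyridyl member -21.6 kcal/mol, one and the same value to the tenth: no lower member is named.

The difference, the 3-pyridyl member's reaction energy less the pentafluorophenyl member's, is itself a reaction energy: that of a formal exchange, the 3-pyridyl member's reaction run forwards and the pentafluorophenyl member's run backwards.

The shifts from electronic energy to free energy are +2.2 kcal/mol (the pentafluorophenyl member) and +1.1 kcal/mol (the 3-pyridyl member); with its sign, the difference is +1.1 kcal/mol before and 0.0 kcal/mol after the change, 1.1 kcal/mol apart.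

For 182 counted pairs from 134 reactions of the class, signs aside, the median is 1.7 kcal/mol for a reaction energy's shift and 0.5 kcal/mol for a difference's change, and 0.9 kcal/mol bounds the change in eight pairs out of ten; a lower member can be named in electronic energy in 102 pairs: in free energy the same member is lower in 87, the other in none, and the call is too close in 15; this pair is one of the pairs counted for the class.

For a pair of the class that was not counted, take the difference in free energy to be its value in electronic energy: within 0.9 kcal/mol of that value eight times out of ten; the lower member stays the lower in 87 of 102 pairs that can be ranked; one reaction energy alone shifts by 1.7 kcal/mol in the median, at least double the 0.5 kcal/mol of a difference; the 0.9 kcal/mol reflects how the differences scatter, not how accurate the harmonic treatment is.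

Held against that rule, this pair's difference changes by 1.1 kcal/mol, outside the rule's 0.9 kcal/mol; the ranking that can be given in electronic energy, with the pentafluorophenyl member lower, is too close to call in free energy.

How often such an estimate holds was counted on some computed cases of the class; for further cases it may hold less often.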